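The forecaster could see the drawn structures, the list of bonds that change, and the method to be used; no energy, length or bond order from the calculation was before it. The reactant `[H]/N=[C:6](C)\[N:8]=[C:3](\C)[O:1]C` carries a methoxy group on C3, and C3 is joined through N8 to C6, which bears a methyl group and an imine nitrogen with its hydrogen. The products are `[H]/N=[C:6](/C)[O:1]C` and `C[C:3]#[N:8]`. Reading one side against the other, C6-O1 forms, C6-N8 breaks and C3-O1 breaks. The reacting atoms C6, N8, C3 and O1 make up a ring of four atoms at the transition state.

The forecaster reasoned that both carbons would stay roughly neutral along the way, so that no charged intermediate would need to be stabilised. It reasoned that the cost should then lie in the geometry of the four-membered arrangement, with the migrating oxygen expected to bridge two trigonal carbons. The forecaster thought that orbital overlap in such a shift would be poor and that the old bonds would have to stretch before the new one could take hold. It expected the release of a nitrile to help the energetics and to keep the barrier from being extreme. The forecaster judged that the methyl groups would change the picture very little. For the geometry, it expected both breaking bonds to be stretched, with C6-N8 guessed to be the more extended of the two. The forecaster concluded that the transition state would be central, since it pictured all three bonds about midway between bonded and broken.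

The geometry comes first. In the optimised reactant the link between the two parts of the molecule shows a C6-N8 distance of 1.39 Å at the reactant end of the path, and the saddle point has a C6-N8 distance of 1.98 Å at the transition state. On this length, the forecast of 2.00 Å for C6-N8 is 0.02 Å longer than the calculated value and counts as a hit. The methoxy oxygen starts with a C3-O1 distance of 1.35 Å at the reactant end of the path and reaches a C3-O1 distance of 1.78 Å at the transition state. The forecast of 1.90 Å for C3-O1 is 0.12 Å longer than the calculated value and counts as a hit. The bond being made stands at a C6-O1 distance of 1.82 Å, against a C6-O1 distance of 1.37 Å at the product end of the path.

How far each bond has come is a question of bond orders; the bond orders are of Wiberg's kind, in the IAO basis and the charges are IAO charges, at B3LYP-D3(BJ)/def2-SVP. By that count C6-O1 has made 43% of its change in bond order at the transition state, C6-N8 has made 68% of its change in bond order and C3-O1 has made 60% of its change in bond order. The nitrile unit shows a C3-N8 bond order of 2.35. In the calculation, on average the three forming and breaking bonds stand at 57% of their change in bond order, with a synchronicity of 0.88 at the transition state. As to where the saddle point lies, the blind forecast that the transition state would be central holds: the transition state is central.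

The energy remains, and its convention has to be fixed: barriers are counted from the minimum at the reactant end of the path; unless something else is named they are given in electronic energy, in the gas phase, at ωB97M-V/def2-TZVP//B3LYP-D3(BJ)/def2-SVP. The two ends of the path are separated by a reaction energy of 1.1 kcal/mol in electronic energy between the minima at the two ends of the path at ωB97M-V/def2-TZVP//B3LYP-D3(BJ)/def2-SVP in the gas phase. Two other functionals were applied to the same geometries, giving a 70.0 kcal/mol barrier in electronic energy above the minimum at the reactant end of the path at B3LYP-D3(BJ)/def2-SVP in the gas phase and a 72.1 kcal/mol barrier in electronic energy above the minimum at the reactant end of the path at M06-2X/def2-TZVP//B3LYP-D3(BJ)/def2-SVP in the gas phase. The reference functional yields a 69.9 kcal/mol barrier in electronic energy above the minimum at the reactant end of the path at ωB97M-V/def2-TZVP//B3LYP-D3(BJ)/def2-SVP in the gas phase. For the height of the climb, the blind forecast of 41.0 kcal/mol for the barrier in electronic energy above the minimum at the reactant end of the path at ωB97M-V/def2-TZVP//B3LYP-D3(BJ)/def2-SVP in the gas phase lies 28.9 kcal/mol under the calculated value.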